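Which bonds have to change in `O=[C:2]1[CH:3]=[C:9](C2CCC2)[CH2:5]1>>O=[C:2]=[CH:3][C:9](C1CCC1)=[CH2:5]`?

As drawn, from left to right, this step is an electrocyclic ring opening of a cyclobutenone to a vinylketene.

One bond has to break, C2-C5, and no bond joins two atoms that were apart. C2-C3 rises to a double bond, C9-C5 rises to a double bond, and C3-C9 drops to a single bond. The molecule on the left holds a four-membered ring of carbons, C2, C3, C9 and C5, with a carbonyl oxygen on C2 and the ring double bond between C3 and C9. C5 is the ring's methylene carbon, and C9 carries a cyclobutyl group, a second four-membered ring of its own. In the molecule on the right, those same four carbons form an open chain: it runs from the oxygen through C2 and C3 to C9 and ends at C5, a methylene end. The ketene unit spans the oxygen, C2 and C3, with one hydrogen on C3.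

Everything here is at B3LYP-D3(BJ)/def2-SVP in the gas phase, the geometries and harmonic frequencies too; for both reaction energies the reactant side's energy is taken off the product side's: a difference between the reactant and the product, each at its lowest located minimum; the class is one in which one molecule becomes another. A correction of -0.9 kcal/mol leads from this step's reaction energy of -2.5 kcal/mol in electronic energy to -3.4 kcal/mol with zero-point energy. Every vibration keeps some energy even at absolute zero, its zero-point energy; the number of molecules stays the same, so no free motion is traded for vibration: the correction comes from vibrations that have grown stiffer or softer. Taking every class together, over 14,077 computed steps in which one molecule becomes another, none larger than 26 non-hydrogen atoms, the median of the corrections is 0.0 kcal/mol and four in five fall between -0.9 kcal/mol and +1.8 kcal/mol; for any such step of a class not counted here the electronic reaction energy stands as the estimate; margin 1.8 kcal/mol. Counting this class alone, 919 steps give a median correction of -1.0 kcal/mol, four in five between -1.3 kcal/mol and -0.6 kcal/mol; the step told here stands inside that range. Knowing the class sharpens the estimate: take 1.0 kcal/mol off the electronic reaction energy of a further step to reach the one with zero-point energy, margin 0.4 kcal/mol, as far as that range reaches from the median; such a margin covers the correction alone and says nothing of how accurate either reaction energy is. Worked on this step, the rule by the count of molecules keeps -2.5 kcal/mol; computed: -3.4 kcal/mol; 0.9 kcal/mol apart, inside the count's margin of 1.8 kcal/mol. Worked with the class's median, -2.5 kcal/mol less 1.0 kcal/mol comes to -3.5 kcal/mol, 0.1 kcal/mol from the computed -3.4 kcal/mol, inside the class's margin of 0.4 kcal/mol; the nearer estimate is the class's.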